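Student: In `C[CH2:5][CH:4](C)[CH2:2][N:8]=O>>C[CH:4]=[CH2:2].C[CH2:5][N:8]=O`, which bonds change, and what does the saddle point look like?

Tutor: Take the bonds as the labels give them. C5-N8 forms. C4-C5 breaks, and C2-N8 breaks as well. Between C4 and C2 the reactant is drawn with a single bond and propene with a double bond, so C4-C2 rises to a double bond. Now look at what sits where in `C[CH2:5][CH:4](C)[CH2:2][N:8]=O`. N8 is the nitrogen of the nitroso group and is bonded to the methylene carbon C2. C2 is bonded to C4, which bears a methyl group and the ethyl group. C5 is the methylene carbon of that ethyl group. The four reacting atoms C5, C4, C2 and N8 therefore close a ring of four at the saddle point. The products are `[CH2:2]=[CH:4]C` and `C[CH2:5][N:8]=O`: the nitroso nitrogen is bonded to C2 on one side of the arrow and to C5 on the other.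

What is open at this stage? How long are the three forming and breaking bonds at the saddle point? Which of the two breaking bonds has given up the greater share of its bonding? Does the saddle point look like the reactant or like the products?

On the distances, the calculation gives 2.15 Å for C5-N8 and 2.44 Å for C4-C5 and 1.62 Å for C2-N8 at the transition state.

Distances of different bond types are awkward to set against each other, and bond orders serve here; by bond order is meant the Wiberg bond order in the IAO basis, by charge the IAO charge, at B3LYP-D3(BJ)/def2-SVP on the data set's geometries. For the two breaking bonds the calculation finds that the bond order of C2-N8 at the transition state, 0.78, is larger than that of C4-C5, 0.33. Counted as shares of each bond's change, C4-C5 has made 67% of its change in bond order at the transition state, and C2-N8 has made 22% of its change in bond order. For the new bond to nitrogen, C5-N8 has made 40% of its change in bond order. Setting the breaking carbon-carbon bond beside the new bond, C4-C5 is further along than C5-N8 at the transition state. How evenly are the changes spread over the ring? The calculation gives a synchronicity of 0.72 at the transition state. As for which side the saddle point looks like, the transition state is central.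

Does C5 carry charge while it stands between C4 and N8? The calculation gives a charge of -0.25 e on C5 at the transition state and a charge of 0.09 e on N8.

Now the energies, and a word on convention: energies are given in electronic energy at B3LYP-D3/TZVP in the gas phase, unless something else is named, and a barrier is counted from the reactant as the data set optimised it on its own. The energies are the RGD1 data set's own, at B3LYP-D3/TZVP; the set assigned the saddle point to this reaction with a trained classifier and reports no path followed from it at a DFT level; bond orders and charges are ours, at B3LYP-D3(BJ)/def2-SVP on the data set's geometries. How high is the climb? The calculation gives a barrier of 61.7 kcal/mol in electronic energy at B3LYP-D3/TZVP in the gas phase (above the reactant as the data set optimised it on its own). How do the two sides compare? The calculation gives a reaction energy of 20.3 kcal/mol in electronic energy at B3LYP-D3/TZVP in the gas phase (between the molecules of the two sides, each as the data set optimised it on its own). For the way back, propene and nitrosoethane face a reverse barrier of 41.4 kcal/mol in electronic energy at B3LYP-D3/TZVP in the gas phase (above the separate products, each as the data set optimised it on its own).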